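The reactant `CC(C)(C)[C@@H:8]1[CH2:4][N:9](C)[C:6]1=O` is a ring of four atoms: the carbonyl carbon C6, the nitrogen N9, the methylene carbon C4 and the stereocentre C8. C6 carries the oxygen, N9 carries a methyl group, and C8 carries a tert-butyl group and one hydrogen.

Which bonds must change to reach `C[N:9]=[C:6]=O` and `[CH2:4]=[CH:8]C(C)(C)C`? The two fragments hold C6 with N9 and C8 with C4. C8-C6 breaks and C4-N9 breaks. C8-C4 rises to a double bond, and N9-C6 rises to a double bond. The whole step reads `CC(C)(C)[C@@H:8]1[CH2:4][N:9](C)[C:6]1=O>>C[N:9]=[C:6]=O.CC(C)(C)[CH:8]=[CH2:4]`.

Where do the structures come from? The reactant, the saddle point and the two products were optimised at B3LYP-D3(BJ)/def2-SVP in the gas phase. Every other level named below is a single point on those structures. The convention for what comes next is this: unless something else is named, an energy here is an electronic energy at B3LYP-D3(BJ)/def2-SVP in the gas phase, and a barrier is counted from the reactant at its lowest located minimum.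

How high is the barrier of this ring opening, and by how much does the number differ between these levels? The shifts come ahead of the barriers, and the levels that keep the name of the geometry's own method come ahead of the others.

What does the other basis set with the dispersion term left out do? Set against B3LYP-D3(BJ)/def2-SVP, B3LYP/6-31G(d)//B3LYP-D3(BJ)/def2-SVP lowers the barrier, counted from the reactant at its lowest located minimum, by 2.3 kcal/mol, both in electronic energy in the gas phase.

What does that same basis set do with the dispersion term kept? Set against B3LYP-D3(BJ)/def2-SVP, B3LYP-D3(BJ)/6-31G(d)//B3LYP-D3(BJ)/def2-SVP lowers the barrier, counted from the reactant at its lowest located minimum, by 2.7 kcal/mol, both in electronic energy in the gas phase.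

Next come the two levels that keep the basis set of the geometry. For the one, set against B3LYP-D3(BJ)/def2-SVP, PBE0-D3(BJ)/def2-SVP//B3LYP-D3(BJ)/def2-SVP raises the barrier, counted from the reactant at its lowest located minimum, by 6.1 kcal/mol, both in electronic energy in the gas phase. For the other, set against B3LYP-D3(BJ)/def2-SVP, ωB97X-D/def2-SVP//B3LYP-D3(BJ)/def2-SVP raises the barrier, counted from the reactant at its lowest located minimum, by 8.3 kcal/mol, both in electronic energy in the gas phase.

Which barriers stand behind these shifts? In the same order of levels, with the saddle point and the minima on both sides kept as optimised at B3LYP-D3(BJ)/def2-SVP, the barrier in electronic energy above the reactant at its lowest located minimum in the gas phase comes to 59.6 kcal/mol at B3LYP-D3(BJ)/def2-SVP, 57.4 kcal/mol at B3LYP/6-31G(d), 56.9 kcal/mol at B3LYP-D3(BJ)/6-31G(d), 65.7 kcal/mol at PBE0-D3(BJ)/def2-SVP and 68.0 kcal/mol at ωB97X-D/def2-SVP.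

What does the step cost once the two fragments are apart? At the geometry's own level the calculation finds a reaction energy in electronic energy between the separate, relaxed molecules of the two sides at B3LYP-D3(BJ)/def2-SVP in the gas phase that comes to 20.4 kcal/mol. The next level has a reaction energy in electronic energy between the separate, relaxed molecules of the two sides at B3LYP/6-31G(d)//B3LYP-D3(BJ)/def2-SVP in the gas phase that comes to 14.6 kcal/mol. With the dispersion term kept, the result is a reaction energy in electronic energy between the separate, relaxed molecules of the two sides at B3LYP-D3(BJ)/6-31G(d)//B3LYP-D3(BJ)/def2-SVP in the gas phase that comes to 21.0 kcal/mol. Then comes a reaction energy in electronic energy between the separate, relaxed molecules of the two sides at PBE0-D3(BJ)/def2-SVP//B3LYP-D3(BJ)/def2-SVP in the gas phase that comes to 29.2 kcal/mol. The fifth single point yields a reaction energy in electronic energy between the separate, relaxed molecules of the two sides at ωB97X-D/def2-SVP//B3LYP-D3(BJ)/def2-SVP in the gas phase that comes to 26.6 kcal/mol. Outside that comparison, ωB97M-V/def2-TZVP, which benchmarks usually find more accurate, gives this step a barrier of 61.0 kcal/mol on the same geometries. For steps of this kind ωB97M-V/def2-TZVP puts the reaction energy about 6 kcal/mol lower than ωB97X-D/def2-SVP does, which would make it about +21 kcal/mol for this step.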